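Bonds to make and break in `N/[CH:1]=[N:7]\O[C:2](O)=[O:4]>>N[CH:1]1[O:4][C:2]2(O)O[N:7]21`: C2-N7, C1-O4, C2-O4 and C1-N7. A carbon-nitrogen bond forms, a carbon-oxygen bond forms, a carbon-nitrogen double bond becomes a single bond and a carbon-oxygen double bond becomes a single bond: this step and the other members of its class, steps that start from one molecule, taken from two public data sets and computed anew, share this pattern of bonds. The sorting looks at the changing bonds and at which of them share an atom, at nothing beyond in the molecule; the members hold up to 8 non-hydrogen atoms.

The reactant `N/[CH:1]=[N:7]\O[C:2](=[O:4])O` is an open chain with no ring anywhere. C1 stands at one end: it carries one hydrogen and an amino group, and a double bond joins it to N7. N7 has no hydrogen; its other neighbour is an unlabelled oxygen, and that linking oxygen ties it to C2. C2 stands at the other end of the chain: besides the linking oxygen it bears a hydroxyl group and the double bond to O4, and O4 is a terminal oxygen with no further neighbour. Two bonds form: C2-N7 joins the nitrogen to the carbon across the linking oxygen, and C1-O4 joins the terminal oxygen to the amino-bearing carbon. C2-O4 drops to a single bond, and C1-N7 drops to a single bond. New in the product `N[CH:1]1[O:4][C:2]2(O)O[N:7]12` is a fused pair of rings: a four-membered ring of C1, O4, C2 and N7 shares the C2-N7 edge with a three-membered ring of C2, N7 and the linking oxygen. C1 now bears amino, hydrogen, O4 and N7; C2 bears hydroxyl, the linking oxygen, O4 and N7; N7 has three ring bonds, and O4 bridges C1 and C2.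

Gas phase, electronic energies, barriers from the minimum at the reactant end of the path; the geometries come from B3LYP-D3(BJ)/def2-SVP. The barrier of this step: 64.0 kcal/mol at B3LYP/def2-SVP; 63.1 kcal/mol at B3LYP-D3(BJ)/def2-SVP; the move, -0.9 kcal/mol. That move has a median of -0.1 kcal/mol in its class (36 steps computed alike) and runs from -0.9 kcal/mol to +0.3 kcal/mol in eight of ten: this step lies at the lower edge of that span. The class's median move is small, -0.1 kcal/mol, so it is the allowance that counts; what carries over to a next step computed alike is the barrier at B3LYP/def2-SVP plus the class's median, with an allowance of 0.8 kcal/mol, as an estimate of the barrier at B3LYP-D3(BJ)/def2-SVP: the sum lay that near in eight of ten or more of the steps counted. Taken as it is, this step's barrier at B3LYP/def2-SVP misses the one at B3LYP-D3(BJ)/def2-SVP by 0.9 kcal/mol; the class's median added gives a sum of 63.9 kcal/mol, 0.8 kcal/mol away: within the allowance. This step is one of the 36 steps counted.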